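Notes to self on this step, starting from the drawing: `C[C:5]#[N+:7][CH2-:3].C[C:9](CF)=[O:4]>>C[C:5]1=[N:7][CH2:3][O:4][C@@:9]1(C)CF`. Partner A is `[CH2-:3][N+:7]#[C:5]C`, which bears C3, C5 and N7, and partner B is `C[C:9](=[O:4])CF`, which bears O4 and C9. Now the groups. C5 carries a methyl group and a triple bond to N7. C3 is a methylene end on N7, with the formal minus charge on C3 and the formal plus on N7. On the other side, C9 carries a methyl group and a fluoromethyl group, plus its double bond to O4.

The step drawn here, read from left to right, is a 1,3-dipolar cycloaddition of a nitrile ylide to a carbonyl group.

Reading the two sides against each other: two bonds form, C5-C9 and C3-O4, while C9-O4 drops to a single bond and C5-N7 drops to a double bond. The product is a five-membered ring holding one nitrogen and one oxygen. Open questions: do the two new bonds develop evenly, where on the path does the saddle point lie, which partner hands over charge, and how high is the barrier?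

Start with geometry. The optimised saddle point has C5-C9 at 2.11 Å and C3-O4 at 2.48 Å at the transition state. Next come C5-C9 at 1.53 Å at the product end of the path and C3-O4 at 1.43 Å.

By bond order is meant the Wiberg bond order in the IAO basis, by charge the IAO charge, at B3LYP-D3(BJ)/def2-SVP. How far has each new bond come? C5-C9 stands at 37% of its change in bond order at the transition state, and C3-O4 stands at 16% of its change in bond order. At the transition state, C5-C9 is further along than C3-O4. And the existing bonds at these atoms? That same structure has a bond order of 1.57 for C9-O4 at the transition state and a bond order of 1.59 for C3-N7.

Where between the two ends does this point lie? The saddle point is early, and on average the two forming bonds stand at 27% of their change in bond order at the transition state.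

Which way does charge move? Partner A has given up 0.30 e of charge at the transition state, and partner B has taken up 0.30 e of charge at the transition state. Oxygen O4 of partner B carries -0.41 e on O4 at the reactant end of the path and -0.52 e on O4 at the transition state.

Now the height. Unless something else is named, an energy here is an electronic energy at ωB97M-V/def2-TZVP on geometries from B3LYP-D3(BJ)/def2-SVP in the gas phase and a barrier is counted from the separated molecules. The calculation gives a -0.9 kcal/mol barrier at ωB97M-V/def2-TZVP//B3LYP-D3(BJ)/def2-SVP in the gas phase, in electronic energy, above the separated molecules. Beside it stands a 4.4 kcal/mol barrier at ωB97M-V/def2-TZVP//B3LYP-D3(BJ)/def2-SVP in the gas phase, in electronic energy, above the complex of the two partners. The separated molecules first bind to a complex that lies 5.3 kcal/mol below them; the saddle point lies above that complex and below the separated molecules: hence the minus sign.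

Where does the step end? The two sides are separated by a reaction energy of -61.8 kcal/mol at ωB97M-V/def2-TZVP//B3LYP-D3(BJ)/def2-SVP in the gas phase, in electronic energy, between the separate, relaxed molecules of the two sides.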